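What could a forecaster see here, and what not? It saw the two structures, the bonds that change, the level and the medium; it saw no number of the calculation. The step as drawn is `[Cl:5][C:6][Cl:3].CC(C)C[C:7]#[C:4]C(F)(F)F>>CC(C)C[C:7]1=[C:4](C(F)(F)F)[C@:6]1([Cl:5])[Cl:3]`. The step drawn here, read from left to right, is an addition of a singlet carbene to an alkyne (a cyclopropene forms). Partner A is `[Cl:5][C:6][Cl:3]`, which bears Cl3, Cl5 and C6, and partner B is `CC(C)C[C:7]#[C:4]C(F)(F)F`, which bears C4 and C7.

What do the structures themselves offer? In partner A, C6 carries Cl3 and Cl5 and nothing else. In partner B, a triple bond joins C7 and C4; C7 bears an isobutyl group and C4 the trifluoromethyl group. The new bonds C6-C7 and C6-C4 must both form. The product is drawn with a three-membered ring that keeps a double bond.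

The forecaster reasoned that C6 would behave as an electrophile and that the triple bond would feed its empty orbital. It reasoned that the trifluoromethyl group would drain the triple bond and, probably mistakenly, that this would leave C4 the poorer donor; the poorer donor is more likely C7. It expected the isobutyl group to leave C7 the richer end of the triple bond, which is probably also mistaken, as an alkyl group usually enriches the far carbon, here C4. The forecaster concluded that C6-C7 should be the shorter of the two new bonds at the saddle point. It expected C6-C4 to be noticeably longer, and it expected both to stay well longer than the finished ring bonds. The forecaster judged the step to be strongly exothermic. It concluded that the saddle point should come early, with the ring bonds barely formed. The forecaster reasoned that the chlorines would stabilise C6 somewhat. It argued that the trifluoromethyl group would blunt the attack on the triple bond. It expected the barrier to be low yet not negligible.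

Three things have to be known before any of this can be weighed: the lengths, the place of the saddle point on the path, and the height of the barrier. Is there one saddle point to examine at all? The path has a single stage, and its saddle point has a single imaginary frequency of 296i cm-1.

How long is the bond to C7 there? The optimised structure has C6-C7 at 2.13 Å at the transition state. The forecast of 2.25 Å for C6-C7 was 0.12 Å too long, which counts as a hit. And the bond to C4? The same structure has C6-C4 at 2.60 Å. The forecast of 2.55 Å for C6-C4 was 0.05 Å too short, which counts as a hit. What are these lengths to be measured against? The finished ring has C6-C7 at 1.47 Å at the product end of the path and C6-C4 at 1.45 Å.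

Lengths alone leave open how much bonding exists at that point, and for this a further measure is needed. Charges are IAO charges and bond orders are Wiberg bond orders in the IAO basis, at B3LYP-D3(BJ)/def2-SVP. The calculation shows C6-C7 with a bond order of 0.29 at the transition state and C6-C4 with a bond order of 0.25. Beside them stand C7-C4 with a bond order of 2.47, Cl5-C6 with a bond order of 1.22 and C6-Cl3 with a bond order of 1.21. The two forming bonds have made 26% of their change in bond order on average. Turning to the place of the saddle point on the path: the blind forecast that the transition state would be early holds: the saddle point is early.

Has charge moved between the partners by then? Partner A has taken up 0.09 e of charge at the transition state, and partner B has given up 0.09 e of charge at the transition state. Which pair of frontier orbitals stands closer? The gap from the HOMO of partner A to the LUMO of partner B at B3LYP-D3(BJ)/def2-SVP, 7.1 eV, is larger than the gap from the HOMO of partner B to the LUMO of partner A at B3LYP-D3(BJ)/def2-SVP, 4.7 eV.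

What remains is energy, and a sceptic asks first what kind. Energies are given in electronic energy at ωB97X-D/def2-TZVP//B3LYP-D3(BJ)/def2-SVP in the gas phase, unless something else is named, and a barrier is counted from the separated molecules. What does it cost each partner to take up its shape at the saddle point? The electronic distortion energy of partner A at B3LYP-D3(BJ)/def2-SVP in the gas phase, 0.1 kcal/mol, is smaller than that of partner B, 4.3 kcal/mol. Against this cost stands an electronic interaction energy of -6.9 kcal/mol between the two distorted partners at the transition state at B3LYP-D3(BJ)/def2-SVP in the gas phase.

What separates the two ends of the step? The calculation arrives at a reaction energy in electronic energy between the separate, relaxed molecules of the two sides at ωB97X-D/def2-TZVP//B3LYP-D3(BJ)/def2-SVP in the gas phase that comes to -68.6 kcal/mol.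

That leaves the height of the saddle point itself. One value is a barrier in electronic energy above the separated molecules at ωB97X-D/6-311+G(d,p)//B3LYP-D3(BJ)/def2-SVP in the gas phase that comes to 2.6 kcal/mol. A second value is a barrier in electronic energy above the separated molecules at ωB97X-D/def2-TZVP//B3LYP-D3(BJ)/def2-SVP in the gas phase that comes to 5.3 kcal/mol. The blind forecast of 11.0 kcal/mol for the barrier in electronic energy above the separated molecules at ωB97X-D/def2-TZVP//B3LYP-D3(BJ)/def2-SVP in the gas phase was 5.7 kcal/mol too high.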